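The ring in which the bonds change, at the saddle point of `c1ccc(O[C@@H:6]([O:3][CH:2]=[CH2:1])[CH:8]=[CH2:4])cc1>>c1ccc(O/[CH:6]=[CH:8]\[CH2:4][CH2:1][CH:2]=[O:3])cc1`, has six atoms, C1, C2, O3, C6, C8 and C4, and it is a boat. The reactant is best read from its centre. C6 carries one hydrogen and three further groups: the phenoxy oxygen, O3 and C8. O3 links C6 to a vinyl group, in which C2 bears the methylene end C1. C8 is the inner carbon of a second vinyl group, with C4 as its methylene end. The atoms C1, C2, O3, C6, C8 and C4 thus form an open chain, with a carbon-carbon double bond at each end and the single bond O3-C6 in the middle. The two ends of this chain, C1 and C4, are the atoms that can meet. C1-C4 forms, and O3-C6 breaks in the same step. O3 stays on C2, and C2-O3 rises to a double bond, while C1-C2 drops to a single bond. That end of the chain becomes an aldehyde, with C2 as its carbonyl carbon. At the other end, C6-C8 rises to a double bond and C8-C4 drops to a single bond. The phenoxy group stays intact, and its oxygen stays on C6. The product, `[O:3]=[CH:2][CH2:1][CH2:4]/[CH:8]=[CH:6]\Oc1ccccc1`, is therefore an aldehyde whose carbonyl carbon C2 is tied through the methylene carbons C1 and C4 to C8, and C6 is now a doubly bonded carbon bearing the phenoxy oxygen. The double bond C6-C8 is drawn cis. In the reactant as drawn, C6 is a stereocentre with four different groups; in the product that stereocentre is gone. Energies are electronic, at B3LYP-D3(BJ)/def2-SVP; the barrier is counted from the minimum at the reactant end of the path; each number in a solvent rests on single points at the gas-phase geometries and is set against the gas phase; 0.5 kcal/mol or less counts as about the same. For this step the calculation finds a barrier of 26.2 kcal/mol in the gas phase. With the conductor-like model, acetonitrile lowers the barrier by 0.8 kcal/mol; toluene lowers it by 0.4 kcal/mol: the second counts as about the same as in the gas phase. With SMD, acetonitrile lowers the barrier by 0.8 kcal/mol; toluene lowers it by 0.7 kcal/mol. The conductor-like model and SMD lie within 0.5 kcal/mol of each other in the barrier, for each solvent. By charge is meant the IAO charge. The labelled atoms are C1 and C2 of the first vinyl group, O3, C6, and C8 and C4 of the second vinyl group; at them C1-C4 forms, O3-C6 breaks, C2-O3 rises to a double bond, C6-C8 rises to a double bond, C1-C2 drops to a single bond and C8-C4 drops to a single bond. The labelled atoms bear 0.13 e more charge, whatever its sign, at the transition state than at the reactant end of the path. Take 100 steps computed alike whose labelled atoms bear over 0.10 e more charge, signs aside, at the transition state: acetonitrile in the conductor-like model lowers the barrier in 73 of them, leaves it about the same in 20 and raises it in 7; this step is among the 73 with the lower barrier; in SMD acetonitrile lowers this step's barrier.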